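Two small molecules meet here: the methanol `C[OH:4]` and the nitroso compound `C[N:6]=[O:7]`. In the alcohol, O4 carries a methyl group and the hydrogen H4. In the partner, N6 carries a methyl group and is doubly bonded to O7, which has no other neighbour. The product `CON(C)O` keeps both methyl groups where they were.

Which bonds must change? O4-N6 forms and H4-O7 forms, while O4-H4 breaks. N6-O7 drops to a single bond. The four reacting atoms O4, N6, O7 and H4 close a ring of four atoms at the transition state.

What would one expect from the structures alone? The forecaster reasoned that a proton passed between two oxygens within so small a ring should be costly. It thought that the hydroxyl proton would be a poor acid, and that O7 would be a weak base until O4 had begun to bind to N6. It also expected the nitrogen-oxygen double bond to be weak and easily polarised, so it guessed a barrier of middling height. On the sequence, the forecaster argued that O4-H4 would already stretch on the way in, whereas H4-O7 should become a real bond only near the end, so the breaking was expected to come before the making. The forecaster pictured a single transition state lying midway. It expected one continuous event, with no separate proton shift behind the addition.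

Two conventions come before any number. For the energies, energies are given in electronic energy at B3LYP-D3(BJ)/def2-SVP in the gas phase, unless something else is named, and a barrier is counted from the complex of the two partners. For the bonds, by bond order is meant the Wiberg bond order in the IAO basis.

Where do the four atoms stand near the reactant end of the path? The things to look at are the distance from O4 to N6 and the place of H4 between its two oxygens: at 3% of the stretch of the path in which the bonds change the electronic energy at B3LYP-D3(BJ)/def2-SVP in the gas phase is 20.3 kcal/mol above the complex of the two partners, with O4-N6 at 2.00 Å (bond order 0.18), H4-O7 at 1.84 Å (0.04), O4-H4 at 0.96 Å (0.81).

The next place to look is the top of the path, again at H4 and its two oxygen neighbours, and at the new bond to nitrogen. Just past the summit, at 49% of that stretch the energy is 46.9 kcal/mol, with O4-N6 at 1.80 Å (bond order 0.65), H4-O7 at 1.18 Å (0.48), O4-H4 at 1.28 Å (0.37).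

How high is the summit itself? The calculation finds a 47.3 kcal/mol barrier in electronic energy above the complex of the two partners at B3LYP-D3(BJ)/def2-SVP in the gas phase. An energy evaluated on the same geometry yields a 49.4 kcal/mol barrier in electronic energy above the complex of the two partners at ωB97M-V/def2-TZVP//B3LYP-D3(BJ)/def2-SVP in the gas phase. Set against this height, the blind forecast of 32.0 kcal/mol for the barrier in electronic energy above the complex of the two partners at B3LYP-D3(BJ)/def2-SVP in the gas phase came out 15.3 kcal/mol too low.

Where does the transition state lie? The transition state comes at 47% of the stretch of the path in which the bonds change. On its position, the blind forecast that the transition state would be central holds: judged by how far the bond changes have come, the transition state is central.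

Does the path show any pause between addition and proton shift? The forecast that the path would run in one stage holds: the path runs in one stage.

What remains is the sequence of the two bonds to H4. At the saddle point itself, O4-H4 and H4-O7 are about equally far along at the transition state. As for the sequence, the blind forecast that O4-H4 would change before H4-O7 along the path stays open: the calculation does not settle it.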